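In `C1CO[B:4]([CH2:1][CH:8]=[CH2:9])O1.FC(F)(F)[CH:3]=[O:6]>>FC(F)(F)[C@@H:3]([CH2:9][CH:8]=[CH2:1])[O:6][B:4]1OCCO1`, B4 carries two oxygens and an allyl chain, which is bound through its methylene carbon C1; C1 is joined to C8, and C8 is double-bonded to the terminal methylene carbon C9. Boron and these two oxygens lie in a ring of five atoms, completed by two methylene carbons, and this allylic boronate is one reactant. The other is trifluoroacetaldehyde, whose carbonyl carbon C3 bears a trifluoromethyl group and a hydrogen and is double-bonded to O6. In this step, C9-C3 forms, B4-O6 forms and C1-B4 breaks; C9-C8 drops to a single bond, C8-C1 rises to a double bond and O6-C3 drops to a single bond. At the saddle point the reacting atoms form a ring of six atoms, in a boat shape. What is new in the product is a stereocentre at C3, which now bears O6 and the chain through C9; that chain ends in C1 as its terminal methylene carbon, and O6 now bears boron.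

As drawn, this reaction is an allylboration of an aldehyde; a card (a summary in numbers, counted over reactions of one class) of that class is counted over 37 such reactions that we have computed ourselves; all of them pair 2-allyl-1,3,2-dioxaborolane with an aliphatic aldehyde, or a dimethyl allylic boronate with an aliphatic aldehyde or oxazole-2-carbaldehyde; the card takes, of each reaction, the path that passes through a boat-shaped saddle point. A barrier counts from the separated molecules; all energies are electronic, at ωB97M-V/def2-TZVP//B3LYP-D3(BJ)/def2-SVP in the gas phase. From 9.1 kcal/mol to 14.3 kcal/mol run the middle eight tenths of the card's barriers; the median of all is 11.7 kcal/mol. With each member left out in turn, the median of the others misses its barrier by 1.8 kcal/mol on the mean and comes within two kcal/mol for 62% of them. For this reaction, left out of the count, the card says 11.7 kcal/mol. 8.8 kcal/mol is the barrier from this reaction's own calculation. Of the card's barriers eight in ten fill a range, and this one lies under its lower end. The estimate missed by 2.9 kcal/mol, too high; that is larger than the card's mean error of 1.8 kcal/mol. At the saddle point, for C9-C3 eight of ten of the card's reactions have 2.22 Å to 2.38 Å, the card estimates 2.27 Å, and the calculation gives 2.38 Å; for B4-O6 eight of ten of the card's reactions have 1.52 Å to 1.62 Å, the card estimates 1.56 Å, and the calculation gives 1.62 Å; for C1-B4 eight of ten of the card's reactions have 1.72 Å to 1.81 Å, the card estimates 1.77 Å, and the calculation gives 1.69 Å.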